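`[CH2:5]=[N+:1]=[N-:6].C1CC1[C:4]#[CH:8]>>C1CC1[C:4]1=[CH:8][N:6]=[N:1][CH2:5]1`

`c1ccc([CH:5]=[N+:1]=[N-:6])cc1.C1CC1[C:4]#[CH:8]>>c1ccc([C@H:5]2[N:1]=[N:6][CH:8]=[C:4]2C2CC2)cc1`

Taken from left to right as drawn, each of the two reactions is a 1,3-dipolar cycloaddition of a diazo compound to an alkyne.

The hydrogen member and the phenyl member start from one and the same alkyne: the triple bond C4-C8, with a cyclopropyl ring on C4 and a hydrogen on C8. Its partner on the left-hand side is a diazo compound, the chain C5, N1, N6, with a formal plus charge on N1 and a formal minus charge on N6. In the hydrogen member, C5 carries two hydrogens; in the phenyl member, it carries one hydrogen and a phenyl ring.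

On the right-hand side of each reaction stands a single product, a ring of five atoms in the sequence C5, N1, N6, C8, C4. Two bonds are new: C5-C4 forms and N6-C8 forms, and these close the ring. C5-N1 drops to a single bond, and C4-C8 drops to a double bond. The formal charges on N1 and N6 are gone.

The one group that is changed stands on C5: hydrogen in one member, phenyl in the other. On the left-hand side it sits directly on the diazo carbon. On the right-hand side it sits directly on the same atom, now a ring carbon next to C4 and N1.

The structures of reactants and products were optimised once, at B3LYP-D3(BJ)/def2-SVP, and both levels use them; gas phase and electronic energy are common to the four reaction energies; both reaction energies are defined alike: the difference between the separate, relaxed molecules of the two sides, with the left-hand side subtracted; which member has the lower, that is the more negative, reaction energy is said only for differences above 1.0 kcal/mol.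

At B3LYP/def2-SVP the hydrogen member shows a reaction energy of -49.0 kcal/mol, the phenyl member one of -41.7 kcal/mol; the hydrogen member's reaction energy is the lower of the two, by 7.3 kcal/mol.

For the reaction energy at B3LYP-D3(BJ)/def2-SVP the calculation returns -54.1 kcal/mol for the hydrogen member and -49.3 kcal/mol for the phenyl member; the difference comes to 4.8 kcal/mol, and the lower value belongs to the hydrogen member.

The difference, the phenyl member's reaction energy less the hydrogen member's, is what a formal exchange would cost or give: the phenyl member's reaction forwards together with the hydrogen member's backwards.

The step from B3LYP/def2-SVP to B3LYP-D3(BJ)/def2-SVP changes the reaction energy of the hydrogen member by -5.1 kcal/mol and that of the phenyl member by -7.6 kcal/mol; the difference reads +7.3 kcal/mol at B3LYP/def2-SVP and +4.8 kcal/mol at B3LYP-D3(BJ)/def2-SVP and so changes by 2.5 kcal/mol.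

Within the class (566 counted pairs from 491 reactions), the median sizes are 6.8 kcal/mol for the shift of a reaction energy and 0.8 kcal/mol for the change of a difference; in eight pairs out of ten the change stays at 1.6 kcal/mol or less; 415 pairs can be ranked at B3LYP/def2-SVP, and at B3LYP-D3(BJ)/def2-SVP the ranking is unchanged in 372, reversed in 7 and lost, as too close, in 36; the pairs counted for the class include this pair.

For a pair of the class that was not counted, take the difference as it stands at B3LYP/def2-SVP and use that value at B3LYP-D3(BJ)/def2-SVP: eight pairs out of ten stay within 1.6 kcal/mol; of the 415 ranked pairs the ranking survives in 372; one reaction energy alone shifts by 6.8 kcal/mol in the median, at least double the 0.8 kcal/mol of a difference; the counts compare one setting with the other and give no verdict on either level.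

This pair: a change of 2.5 kcal/mol in the difference, outside the 1.6 kcal/mol that covers eight pairs in ten; the ranking is the same both times: the hydrogen member lies lower at B3LYP/def2-SVP and at B3LYP-D3(BJ)/def2-SVP.

How often such an estimate holds was counted on some computed cases of the class; for further cases it may hold less often.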